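At the reactant end of the path, before any bond has started to change, the molecule is `CC(=O)OC[c:2]1[n:1][n:9][n:4](C)[n:3]1`, with its ring intact. The reaction as drawn is `CC(=O)OC[c:2]1[n:1][n:9][n:4](C)[n:3]1>>CC(=O)OC[C:2]#[N+:3][N-:4]C.[N:1]#[N:9]`. As drawn, from left to right, this step is a loss of dinitrogen from a 2,5-disubstituted tetrazole to a nitrile imine.

The ring of the reactant has five atoms, one carbon and four nitrogens, and they run in the order C2, N1, N9, N4, N3 and back to C2. C2 is the one ring carbon. It carries an acetoxymethyl group: a methylene carbon attached to C2 on one side and to the oxygen of an acetate ester on the other. N4 carries a methyl group. N1, N9 and N3 carry no substituent. N3 stands between the two substituted ring atoms, bonded to C2 on one side and to N4 on the other. N1 and N9 form the remaining pair of neighbours, with N1 attached to C2 and N9 attached to N4.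

Two bonds break in this step, C2-N1 and N4-N9, and no new bond forms between atoms that were apart. Both are ring bonds, and each joins a substituted ring atom to a member of the unsubstituted pair. Cutting the ring at these two places divides its five atoms into two fragments. N1 and N9 leave as `[N:1]#[N:9]`, the dinitrogen molecule, drawn with a triple bond between them. The other three ring atoms stay connected as the chain C2, N3, N4 in `CC(=O)OC[C:2]#[N+:3][N-:4]C`. In that product C2 and N3 are drawn with a triple bond, N3 carries a formal positive charge and N4 a formal negative charge. Both substituents stay on their atoms: the acetoxymethyl group stands on C2 at one end of the chain, and the methyl group stands on N4 at the other. No bond of the ester group changes as drawn. One molecule goes in and two come out.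

Energies are electronic, at B3LYP-D3(BJ)/def2-SVP in the gas phase, counted from the minimum at the reactant end of the path; how far a bond has come means the share made of its change in Wiberg bond order between the path's two ends. The barrier comes to 44.4 kcal/mol, the reaction energy to +23.9 kcal/mol. The saddle point in numbers: C2-N1 1.81 Å (bond order 0.52) and N4-N9 2.17 Å (bond order 0.32). On the mean the two breaking bonds have come 69% of their way at the saddle point; the 278 steps of its class computed alike show a median of 68%, eight of ten between 67% and 71%: this step lies inside that span. These steps split at their median reaction energy, +19.6 kcal/mol: the less uphill half has its saddle points at a median of 68%, the other half at 68%: within a point of each other: in this class the two halves do not part; this step is of the more uphill half. Three classes computed alike, in the order of their median reaction energies, each with that median and with the median of how far the bonds have come at its saddle points: a 1,5-electrocyclisation of a C-vinyl nitrile ylide, 65 steps: -42.9 kcal/mol, 25%; a hetero-Diels-Alder reaction of a diene with a heterodienophile, 617 steps: -15.4 kcal/mol, 43%; this step's class, 278 steps: +19.6 kcal/mol, 68%. On a next step of this step's class allow for 3 points to either side of the class's median: eight of ten or more of its steps lie within that.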